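`O=C(c1cccc[c:9]1-[c:8]1[n:1][o:6][c:4](=O)[o:5]1)C(F)(F)F`

What sits on and next to the reacting atoms? C9 is a carbon of a benzene ring, and it carries the heterocycle through its bond to C8. The ring carbon next to C9 bears a ketone carbonyl, and the other group on that carbonyl carbon is the trifluoromethyl group. The second ring neighbour of C9 carries a hydrogen. Neither the ketone carbon nor the trifluoromethyl carbon has a label, and no bond that changes touches them.

What is the heterocycle? It is a five-membered ring, and going round it one meets C8, N1, O6, C4 and O5, with O5 bound back to C8. C8 is double-bonded to N1, and N1 is single-bonded to O6. C4 stands between the two ring oxygens, O6 and O5, and carries a carbonyl oxygen outside the ring. The aryl group on C8 is thus the only substituent on that carbon, and N1 bears no substituent at all.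

What does the whole change look like as drawn? With its labels, the reaction is `O=C(c1cccc[c:9]1-[c:8]1[n:1][o:6][c:4](=O)[o:5]1)C(F)(F)F>>O=C(c1cccc[c:9]1[N:1]=[C:8]=[O:5])C(F)(F)F.O=[C:4]=[O:6]`.

The step drawn here, read from left to right, is a loss of carbon dioxide from a dioxazolone to an isocyanate (the Lossen type).

Which bonds change? C9-N1 forms, a new bond from the benzene ring to nitrogen. C9-C8 breaks. N1-O6 breaks. C4-O5 breaks. That makes one bond formed and three broken, and each of the six labelled atoms stands at one of these four bonds. C8-O5 rises to a double bond, and O6-C4 rises to a double bond.

Where does each atom end up? N1, C8 and O5 form the isocyanate group of `[O:5]=[C:8]=[N:1][c:9]1ccccc1C(=O)C(F)(F)F`, a chain with N1 bound to C9 and C8 at its centre. The ketone carbonyl and its trifluoromethyl group stay on the ring carbon next to C9. C4 departs with O6 and with its carbonyl oxygen as carbon dioxide, `O=C=O`.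

How far along its path does the saddle point of this step lie, and where does that stand among steps of its class?

How far a bond has come means the share that it has made of its change in Wiberg bond order between the path's two ends; energies are electronic, at B3LYP-D3(BJ)/def2-SVP, in the gas phase, counted from the minimum at the reactant end of the path.

The barrier comes to 39.4 kcal/mol, the reaction energy to -53.2 kcal/mol.

The saddle point has C9-N1 at 2.15 Å (bond order 0.16), C9-C8 at 1.54 Å (bond order 0.83), N1-O6 at 1.91 Å (bond order 0.36) and C4-O5 at 2.16 Å (bond order 0.18).

On the mean the four forming and breaking bonds have come 45% of their way at the saddle point; the 65 steps of its class computed alike show a median of 45%, eight of ten between 44% and 46%: this step lies at that median.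

Up to a reaction energy of -46.0 kcal/mol, their median, these steps make up the more downhill half, with saddle points at a median of 45%; the other half at 46%: within a point of each other: in this class the two halves do not part; this step is of the more downhill half.

Three classes computed alike, in the order of their median reaction energies, each with that median and with the median of how far the bonds have come at its saddle points: this step's class, 65 steps: -46.0 kcal/mol, 45%; a transfer of two hydrogens from an amine borane to an imine, 36 steps: -19.1 kcal/mol, 38%; a loss of dihydrogen from a five-membered ring (a 1,4-elimination across the ring), 128 steps: +10.1 kcal/mol, 47%.

On a next step of this step's class allow for one point to either side of the class's median: eight of ten or more of its steps lie within that.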